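In `C[C:6]([CH3:5])=[CH:3][N-:10][N+:8]#[C:9]c1ccccc1F>>C[C:6](=[CH2:5])/[CH:3]=[N:10]\[N:8]=[CH:9]\c1ccccc1F` the bond to make is H5-C9 and the bond to break is H5-C5. The step drawn here, read from left to right, is a [1,6] shift of hydrogen from a methyl group, cis to the dipole on the far carbon of the vinyl group, to the nitrile carbon of an N-vinyl nitrile imine, giving an azine. This shift is one of two rival steps of this nitrile imine, and this calculation does not show it to beat the other, ring closure to a 4H-pyrazole. The reactant carries a formal plus on N8 and a formal minus on N10, and the product is drawn neutral. C9 is the nitrile carbon: it is drawn triple to N8 and bears a benzene ring with fluorine on the ring carbon next to the point of attachment. N10 is joined to C3, a carbon with one hydrogen, and C3 is drawn double to C6. C6 bears two methyl groups, the labelled C5 and an unlabelled one. H5 passes from C5 to C9, and C5 becomes a methylene end. C5-C6 rises to a double bond. C6-C3 drops to a single bond. C3-N10 rises to a double bond. N8-C9 is drawn double in the product, where H5 is the one hydrogen on C9. Every structure stays as optimised in the gas phase; a solvent model changes the energy alone; barriers are told in electronic energy, at B3LYP-D3(BJ)/def2-SVP; every barrier is taken from the reactant at its lowest located minimum. For this step a barrier of 24.9 kcal/mol in the gas phase stands beside one of 24.4 kcal/mol in a conductor-like polarizable continuum model of toluene; the shift with the change of medium is -0.5 kcal/mol. Taking the 99 counted steps of the class together, a median shift of -0.3 kcal/mol is found, and a span of -0.5 kcal/mol to -0.1 kcal/mol for eight of ten; this step belongs to those counted and lies at the lower edge of that span. As for a further step of this class, the estimate of the barrier in the conductor-like model of toluene is the value in the gas phase less 0.3 kcal/mol, in most cases within 0.2 kcal/mol, the farthest that the span runs from its median; that margin is on the change of medium alone; the margin of this class is larger than half of its median shift (0.2 kcal/mol against 0.3 kcal/mol): in eight of ten counted steps the barrier shifts the same way, by -0.5 kcal/mol at one end and -0.1 kcal/mol at the other, so the class gives the direction and not the size. This step's barrier by the rule is 24.9 kcal/mol less 0.3 kcal/mol, which is 24.6 kcal/mol, beside 24.4 kcal/mol computed in the conductor-like model of toluene, a distance of 0.2 kcal/mol, inside the margin; with nothing taken off the gap would be 0.5 kcal/mol.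

How often such an estimate holds was counted on some computed cases of the class; for further cases it may hold less often.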